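`C=CC[N+:5](=[CH2:3])[O-:4].Cl[C:9]#[CH:2]`

The question is what replacing the methyl group on C9 of the alkyne by chlorine does to the barrier and to the transition state of its addition to the nitrone `C=CC[N+:5](=[CH2:3])[O-:4]`.

Start with the structures as drawn. The nitrone carries an allyl group on N5 and has a bare methylene end, C3, bonded to that nitrogen; O4 is its oxygen. The alkyne is `[CH:2]#[C:9]Cl` in the chloro member and `[CH:2]#[C:9]C` in the methyl member, with hydrogen on C2 in both. C3-C9 forms and O4-C2 forms, and these new bonds close a ring of five atoms with N5 as a ring member, giving `C=CC[N:5]1[CH2:3][C:9](Cl)=[CH:2][O:4]1` or `C=CC[N:5]1[CH2:3][C:9](C)=[CH:2][O:4]1`. The group that varies sits directly on C9, an atom that gains a bond.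

From these structures the forecaster reasoned that the nitrone would donate electron density into the alkyne. It reasoned that chlorine would lower the alkyne's empty orbital by its inductive pull and would make the triple bond easier to bend. A methyl group was expected to do the opposite on both counts. The forecaster concluded that the chloro member would have the lower barrier and that a clear gap would separate the two.

The level is ωB97M-V/def2-TZVP//B3LYP-D3(BJ)/def2-SVP in the gas phase and the energies are given in electronic energy, unless something else is named; a barrier is counted from the separated molecules. For the ranking of the two members, the blind forecast that the chloro member would have the lower barrier holds: the barrier in electronic energy above the separated molecules at ωB97M-V/def2-TZVP//B3LYP-D3(BJ)/def2-SVP in the gas phase for the chloro member, 12.4 kcal/mol, is lower than that for the methyl member, 15.1 kcal/mol. In the calculation, the barrier in electronic energy above the separated molecules at ωB97M-V/def2-TZVP//B3LYP-D3(BJ)/def2-SVP in the gas phase of the chloro member lies 2.7 kcal/mol below that of the methyl member. On the size of that gap, the blind forecast of 3.0 kcal/mol for the gap by which the chloro member would lie below the other, both barriers taken in electronic energy above the separated molecules at ωB97M-V/def2-TZVP//B3LYP-D3(BJ)/def2-SVP in the gas phase, came out 0.3 kcal/mol too large, which counts as a hit.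

Now the two transition states. Charges are IAO charges and bond orders are Wiberg bond orders in the IAO basis, at B3LYP-D3(BJ)/def2-SVP. Attention goes to C3-C9, the bond that ends on the substituted carbon. For this bond and for the atoms around it, the two members are about the same in the C3-C9 distance, the charge on C3, the charge on O4 and the charge on C2, all at the transition state. Then comes O4-C2, the bond at the hydrogen-bearing end of the alkyne, and here O4-C2 at the transition state of the chloro member, 2.18 Å, is longer than that bond at the transition state of the methyl member, 2.13 Å. The atom that carries the varied group comes next: the charge on C9 at the transition state of the methyl member, -0.08 e, is more positive than that at the transition state of the chloro member, -0.15 e. As for the place of the saddle point on the path, the transition state is early in both members.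

The step ends at the two rings drawn above, and for this end point the reaction energy in electronic energy between the separate, relaxed molecules of the two sides at ωB97M-V/def2-TZVP//B3LYP-D3(BJ)/def2-SVP in the gas phase for the methyl member, -48.8 kcal/mol, is higher than that for the chloro member, -56.0 kcal/mol. One pair of barriers remains. The calculation also finds that the barrier in electronic energy above the separated molecules at B3LYP-D3(BJ)/def2-SVP in the gas phase for the chloro member, 7.7 kcal/mol, is lower than that for the methyl member, 10.3 kcal/mol.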